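`C=[N:2][N:1](C)[C:4](C)=[O:9]`

Student: How high is the barrier for moving N2 from N1 over to O9 in this acyl hydrazone, and what does the transition state look like?

Tutor: Let us begin with what a forecaster had in hand when the same question was put to it. It saw the two drawn structures, the list of bonds that change, the method and the medium. It saw no energy, no distance and no bond order from the calculation.

The structures themselves are quickly read. The reactant is `C=[N:2][N:1](C)[C:4](C)=[O:9]` and the product is `C=[N:2][O:9]/[C:4](C)=[N:1]/C`. N2 carries a methylene group through a double bond and is joined to N1. N1 bears a methyl group and the acyl carbon C4, and C4 bears a methyl group and O9. In the step, N2-N1 breaks and O9-N2 forms. C4-O9 drops to a single bond, while C4-N1 rises to a double bond. The four reacting atoms N1, C4, O9 and N2 make up a ring of four atoms at the transition state.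

From this the forecaster reasoned toward its guesses. It thought of the step as a shift of a nitrogen substituent across the amide through a cyclic arrangement of four atoms. The forecaster held that such a shift is unfavourable in orbital terms, and it expected the barrier to stand above that of a polar route in several steps. The forecaster judged that the product should lie above the reactant, and it thought that this would push the transition state toward the product side. It reasoned, however, that the migrating N2 should sit about midway between its two partners, so it expected a central transition state. For the distances, the forecaster expected N2-N1 to be stretched beyond its normal length. It expected O9-N2 to be close to that value and somewhat the shorter of the two, since it thought that bond formation would be the more advanced.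

Now to the calculation, geometry first. N2-N1 starts the path as N2-N1 measuring 1.37 Å at the reactant end of the path. At the saddle point the calculation gives 1.99 Å for O9-N2 and 2.12 Å for N2-N1 at the transition state. The new bond ends as O9-N2 measuring 1.39 Å at the product end of the path.

Distances are one way of asking how far each bond has come, and bond orders are another. A word on terms: by bond order is meant the Wiberg bond order in the IAO basis, by charge the IAO charge, at B3LYP-D3(BJ)/def2-SVP. The calculation gives O9-N2 with a bond order of 0.43 at the transition state and N2-N1 with a bond order of 0.40. Within the amide part it gives C4-N1 with a bond order of 1.54 and C4-O9 with a bond order of 1.36. Counted as progress, O9-N2 stands at 42% of its change in bond order, and N2-N1 stands at 64% of its change in bond order. By this measure the breaking bond leads the forming one, so the guess that bond formation would be the more advanced does not hold. On the two of them, the two forming and breaking bonds have made 53% of their change in bond order on average. As for the shape of the path, the path has a single stage.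

That leaves your question about the height. On the convention, what follows is electronic energy at M06-2X/def2-TZVP on geometries from B3LYP-D3(BJ)/def2-SVP in the gas phase wherever nothing else is named, with each barrier counted from the minimum at the reactant end of the path. The calculation gives a barrier of 80.0 kcal/mol in electronic energy above the minimum at the reactant end of the path at M06-2X/def2-TZVP//B3LYP-D3(BJ)/def2-SVP in the gas phase. For the step as a whole it gives a reaction energy of 29.4 kcal/mol in electronic energy between the minima at the two ends of the path at M06-2X/def2-TZVP//B3LYP-D3(BJ)/def2-SVP in the gas phase.

With these numbers in place we can go through the guesses one at a time. On the position along the path, the blind forecast that the transition state would be central holds: the transition state is central. On the forming bond, the blind forecast of 1.88 Å for O9-N2 at the transition state came out 0.11 Å too short, which counts as a hit. On the breaking bond, the forecast of 1.92 Å for N2-N1 came out 0.20 Å too short. On the height, the blind forecast of 52.0 kcal/mol for the barrier in electronic energy above the minimum at the reactant end of the path at M06-2X/def2-TZVP//B3LYP-D3(BJ)/def2-SVP in the gas phase came out 28.0 kcal/mol too low.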